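`CS[C:7](=[S:1])[O:3][c:8]1cccc(-c2ccc(Br)cc2)c1`

C8-S1 has to be made and C8-O3 has to be broken in the reaction `CS[C:7](=[S:1])[O:3][c:8]1cccc(-c2ccc(Br)cc2)c1>>CS[C:7]([S:1][c:8]1cccc(-c2ccc(Br)cc2)c1)=[O:3]`. The step drawn here, read from left to right, is a 1,3 shift of an aryl group from oxygen to sulfur in O-aryl thiono compounds. The reactant has one carbon, C7, with three neighbours: S1 by a double bond, O3 by a single bond, and the sulfur of a methylthio group by a single bond. S1 is terminal and bonded to C7 alone. O3 is the bridge between C7 and C8 and has no other neighbour. C8 is a carbon of a benzene ring and bears no hydrogen. Meta to C8, that ring carries another benzene ring through a single carbon-carbon bond, and this outer ring has a bromine atom para to that link. The aryl group that shifts is this whole bromobiphenyl unit, attached through C8. C8 passes from O3 to S1, and both of these atoms are bonded to C7. C7-S1 drops to a single bond and O3-C7 rises to a double bond. In the product `CS[C:7](=[O:3])[S:1][c:8]1cccc(-c2ccc(Br)cc2)c1`, S1 is the bridge between C7 and C8, O3 is terminal on C7, and C7 is a carbonyl carbon between two sulfur atoms. Counted from the reactant at its lowest located minimum: electronic energies, gas phase, geometries from B3LYP-D3(BJ)/def2-SVP throughout. This step's barrier is 40.6 kcal/mol at B3LYP-D3(BJ)/def2-SVP and 41.6 kcal/mol at ωB97M-V/def2-TZVP: it moves by +1.0 kcal/mol. Its class, 253 steps computed alike, has a median of +1.6 kcal/mol for that change, with eight of ten from +1.0 kcal/mol to +2.2 kcal/mol: this step lies at the lower edge of that span. The barrier at B3LYP-D3(BJ)/def2-SVP with the class's median added came within 0.6 kcal/mol of the barrier at ωB97M-V/def2-TZVP in eight of ten or more of these steps: allow for as much on a next step of the class. By themselves this step's two barriers differ by 1.0 kcal/mol; the class's median added gives a sum of 42.2 kcal/mol, 0.6 kcal/mol away: within the allowance. This step belongs to the 253 steps counted.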